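Exam question: in the step `C1CC1[N+:9](=[CH2:7])[O-:4].C[N:2]=[CH2:8]>>C[N:2]1[O:4][N:9](C2CC2)[CH2:7][CH2:8]1`, which bonds are made and broken, where on the path does the transition state lie, and how high does it stand?

Answer: two bonds have to be made, C7-C8 and O4-N2. No bond is drawn as broken outright, but C7-N9 drops to a single bond, and C8-N2 drops to a single bond as well. One reactant, `C1CC1[N+:9](=[CH2:7])[O-:4]`, carries a cyclopropyl group on N9, and N9 is double-bonded to the methylene carbon C7 and singly bonded to O4. N9 bears the formal positive charge and O4 the formal negative one. The other reactant, `C[N:2]=[CH2:8]`, carries a methyl group on N2, and N2 is double-bonded to the methylene carbon C8. In the product, `C[N:2]1[O:4][N:9](C2CC2)[CH2:7][CH2:8]1`, the atoms N2, O4, N9, C7 and C8 form a five-membered ring, closed by C7-C8 and O4-N2. The methyl group stays on N2 and the cyclopropyl group stays on N9.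

The step drawn here, read from left to right, is a 1,3-dipolar cycloaddition of a nitrone to an imine. This way round is computed here as a rival to the other one; whether partners of these two kinds take it in an experiment is not said here.

The path taken here is endo: the methyl group on N2 points to the side of N9, the middle atom of the dipole, and at the transition state the reacting atoms form a ring of five atoms.

For the numbers along the path, unless something else is named, an energy here is an electronic energy at B3LYP-D3(BJ)/def2-SVP in the gas phase, and a barrier is counted from the complex of the two partners. By bond order is meant the Wiberg bond order in the IAO basis. The path itself comes next. The path runs in one stage.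

In the calculation, the atoms to watch are C7 with C8 and O4 with N2: 23% into the stretch of the path in which the bonds change, the electronic energy at B3LYP-D3(BJ)/def2-SVP in the gas phase stands at 16.0 kcal/mol above the complex of the two partners; C7-C8 is 2.35 Å long (bond order 0.15), O4-N2 is 2.44 Å long (0.09).

Where does the transition state lie? The transition state comes at 51% of the stretch of the path in which the bonds change.

How far have the forming bonds got there, counted in bond order? The two forming bonds have made 46% of their change in bond order at the transition state, on average: by that measure (under 40% early, over 60% late) it is central; where it lies on the way, in per cent of the stretch, is another measure.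

How high does the transition state stand? The climb to it comes out as a 25.5 kcal/mol barrier in electronic energy above the complex of the two partners at B3LYP-D3(BJ)/def2-SVP in the gas phase. Beside it stands a 29.4 kcal/mol barrier in electronic energy above the complex of the two partners at ωB97M-V/def2-TZVP//B3LYP-D3(BJ)/def2-SVP in the gas phase.

C7 with C8 and O4 with N2 are the atoms to read again: 100% into the stretch of the path in which the bonds change, the electronic energy at B3LYP-D3(BJ)/def2-SVP in the gas phase stands at 11.6 kcal/mol above the complex of the two partners; C7-C8 is 1.56 Å long (bond order 0.96), O4-N2 is 1.58 Å long (0.83).

At 100% of that stretch the path is not yet at its end: the energy there lies 2.2 kcal/mol above the minimum at the product end of the path. The calculation puts the step at a 9.4 kcal/mol reaction energy in electronic energy between the minima at the two ends of the path at B3LYP-D3(BJ)/def2-SVP in the gas phase.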